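`CO[C:5]1=[N:3][C@H:2](C2OCCO2)[CH2:7]1>>CO[C:5](/[N:3]=[CH:2]/C1OCCO1)=[CH2:7]`

`CO[C:5]1=[N:3][C@H:2](c2ccncc2)[CH2:7]1>>CO[C:5](/[N:3]=[CH:2]/c1ccncc1)=[CH2:7]`

Each of the two reactions drawn here, read from left to right, is a four-electron ring opening of a 1-azetine.

The core is the same in the 1,3-dioxolan-2-yl member and the 4-pyridyl member: a four-membered ring of C2, N3, C5 and C7, with a carbon-nitrogen double bond between C5 and N3 and a methoxy group on C5. C7 is a ring methylene, joined to C2 and C5. C2 is the ring's stereocentre, carrying one hydrogen and the group that differs. In both members the ring opens at one place: C7-C2 breaks. No bond forms between atoms that were apart. Inside the chain that remains, C7-C5 rises to a double bond, N3-C2 rises to a double bond, and C5-N3 drops to a single bond. The one change from member to member is the group on C2, an atom that loses a ring bond in this step. The 1,3-dioxolan-2-yl member carries there a saturated five-membered ring with two oxygens, attached through the carbon between them. The 4-pyridyl member carries a pyridine ring, attached through the carbon opposite its nitrogen. Each product is an open chain of C7, C5, N3 and C2, with a terminal methylene at C7, the methoxy group still on C5, and the varied group on C2, which now carries one hydrogen and is no longer a stereocentre.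

The barriers are given in electronic energy, in the gas phase; gaps of 1.0 kcal/mol or less are left uncalled; the energies at both levels rest on the geometries optimised at B3LYP-D3(BJ)/def2-SVP; for either member a barrier is the height above the reactant at its lowest located minimum.

For the 1,3-dioxolan-2-yl member the barrier at B3LYP/def2-SVP is 37.3 kcal/mol, for the 4-pyridyl member it is 29.9 kcal/mol: the two lie 7.4 kcal/mol apart, and the 4-pyridyl member has the lower barrier.

The 1,3-dioxolan-2-yl member's barrier stands at 38.1 kcal/mol and the 4-pyridyl member's at 29.9 kcal/mol at B3LYP-D3(BJ)/def2-SVP; between the two lies a gap of 8.2 kcal/mol, the 4-pyridyl member being the lower.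

Between B3LYP/def2-SVP and B3LYP-D3(BJ)/def2-SVP the two barriers move by +0.8 kcal/mol (the 1,3-dioxolan-2-yl member) and 0.0 kcal/mol (the 4-pyridyl member); the 4-pyridyl member's barrier less the 1,3-dioxolan-2-yl member's makes a gap of -7.4 kcal/mol before the change and of -8.2 kcal/mol after, a move of 0.8 kcal/mol.

With 399 pairs of 336 reactions of this class counted, the median size of a barrier's move is 0.3 kcal/mol, that of a gap's move 0.2 kcal/mol; 0.8 kcal/mol or less is the move of eight gaps in ten; among the 266 pairs with a called gap at B3LYP/def2-SVP the order is the same at B3LYP-D3(BJ)/def2-SVP for 254, the other way round for none and too close to call for 12; this pair is one of those counted.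

If a further pair of this class is in question, take the gap at B3LYP/def2-SVP as the estimate of the gap at B3LYP-D3(BJ)/def2-SVP, usually to within 0.8 kcal/mol; a single barrier moves further, though by less than twice as much: 0.3 kcal/mol in the median against 0.2 kcal/mol; what is counted is what the change of level does to a pair's gap, not the error of either level.

This pair's gap moves by 0.8 kcal/mol, within the allowance of 0.8 kcal/mol; and the order stands: the lower barrier is the 4-pyridyl member's at B3LYP/def2-SVP and at B3LYP-D3(BJ)/def2-SVP.

How often such an estimate holds was counted on some computed cases of the class; for further cases it may hold less often.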